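Question: which bonds have to be made and broken in `O=[C:6]=[CH:4]C(F)(F)F.C1C[CH:2]=[CH:5]O1>>O=[C:6]1[C@H:4](C(F)(F)F)[C@H:5]2OCC[C@@H:2]12`, and what stands at the reacting atoms on each side?

The step drawn here, read from left to right, is a [2+2] cycloaddition of a ketene with an alkene to a cyclobutanone.

Two new carbon-carbon bonds have to be made: C4-C5 forms and C6-C2 forms. Each of the two reacting double bonds gives up one of its two bonds: C4-C6 drops to a single bond, and C2-C5 drops to a single bond. In the ketene `O=[C:6]=[CH:4]C(F)(F)F`, C6 is the central carbon and C4 is the terminal carbon, which bears the trifluoromethyl group. The alkene `[CH:2]1=[CH:5]OCC1` is a dihydrofuran, a five-membered ring with one oxygen atom. Its double bond joins C5, the carbon bonded to the ring oxygen, to C2, the carbon bonded to a ring methylene group. The product `O=[C:6]1[C@@H:2]2CCO[C@@H:5]2[C@H:4]1C(F)(F)F` is one molecule with two rings: a four-membered ring, the cyclobutanone, is fused along one shared bond to a five-membered ring with one oxygen atom. The new ring runs through C6, C4, C5 and C2, with C6 as its carbonyl carbon. The trifluoromethyl group stands on C4, and the ring oxygen stands on C5, now a direct neighbour of C4. As drawn, C4, C5 and C2 are stereocentres of the product, each with a specified configuration and each bearing one hydrogen.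

The class is one in which two molecules become one; a single level serves throughout, B3LYP-D3(BJ)/def2-SVP in the gas phase, for geometries and harmonic frequencies too; both reaction energies are differences between the separate, relaxed molecules of the two sides, product side less reactant side; each species counts as an ideal gas at 1 atm, 298.15 K. This step has an electronic reaction energy of -28.9 kcal/mol; in free energy it stands at -11.6 kcal/mol: a correction of +17.3 kcal/mol. By itself the entropy term is +14.5 kcal/mol: of two molecules' translation and rotation only one molecule's is left in the product; zero-point energy and thermal enthalpy make up the other +2.8 kcal/mol of the correction. Taking every class together, over 22,021 computed steps in which two molecules become one, none larger than 28 non-hydrogen atoms, the median correction is +18.1 kcal/mol, four in five from +16.1 kcal/mol to +19.7 kcal/mol; so a step of no known class is estimated by its electronic reaction energy plus 18.1 kcal/mol, with 2.0 kcal/mol as the margin. The margin is too narrow for some kinds of joining, though, whose correction is only about 15 kcal/mol. Among 85 counted steps of this class the median correction is +17.1 kcal/mol; +16.0 kcal/mol to +18.3 kcal/mol holds four in five; this step's own correction lies inside that range. The class's rule gives a further step's reaction energy in free energy as its electronic reaction energy plus 17.1 kcal/mol, give or take 1.2 kcal/mol, as far as that range reaches from the median; it is the correction's spread that the margin measures: how accurate the reaction energy is at this level is another matter. On this step the coarser rule gives -10.8 kcal/mol against -11.6 kcal/mol computed: 0.8 kcal/mol apart, inside the coarser rule's margin of 2.0 kcal/mol. The class's rule yields -28.9 kcal/mol plus 17.1 kcal/mol, that is -11.8 kcal/mol, and leaves 0.2 kcal/mol to the computed -11.6 kcal/mol: inside the class's margin of 1.2 kcal/mol; of the two the class's rule lands nearer.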